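`c1ccc(C[C:4](Cc2ccccn2)=[O+:6][O-:5])nc1`

The bond to make is C4-O5, and the bond that gives up its double character is C4-O6, with the atoms labelled on the reaction as drawn: `c1ccc(C[C:4](Cc2ccccn2)=[O+:6][O-:5])nc1>>c1ccc(C[C:4]2(Cc3ccccn3)[O:5][O:6]2)nc1`. The step drawn here, read from left to right, is a closure of a carbonyl oxide to a dioxirane.

Start on the left. C4 has three neighbours: O6, joined by a double bond, and two methylene carbons, each joined by a single bond. Each methylene carbon bears two hydrogens and leads to a pyridine ring, attached at the ring carbon next to the ring nitrogen. The two groups on C4 are drawn identical, and neither pyridine nitrogen has a bond to a reacting atom. O6 has two neighbours, C4 and O5, and carries a formal positive charge. O5 is a terminal oxygen, joined to O6 alone, and carries a formal negative charge. The molecule is neutral overall, with its two formal charges on neighbouring oxygens. C4, O6 and O5 make an open chain of three atoms, and the step joins its two ends. C4-O5 forms between the carbon and the terminal oxygen. C4-O6 drops to a single bond. New in the product is a three-membered ring of C4, O5 and O6, in which both formal charges are gone and C4 bears four single bonds, two to the ring oxygens and two to the methylene carbons.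

In this class one molecule passes through the saddle point; its barriers here are measured from the reactant at its lowest located minimum, at B3LYP-D3(BJ)/def2-SVP, gas phase, on that level's own geometries and harmonic frequencies. No vibration is ever at rest; what all of them keep at absolute zero is the zero-point energy, and its change enters the barrier. This step has an electronic barrier of 24.6 kcal/mol; with zero-point energy it stands at 23.9 kcal/mol: a correction of -0.7 kcal/mol. The class is counted over 32 steps: their median correction is -0.9 kcal/mol, and four in five of them fall between -1.4 kcal/mol and -0.7 kcal/mol; the step told here lies at the upper end of that range. To estimate a further step of this class, take 0.9 kcal/mol off its electronic barrier and expect to be within 0.5 kcal/mol, as for at least four in five counted steps. On this step the rule predicts 23.7 kcal/mol, the calculation finds 23.9 kcal/mol, 0.2 kcal/mol away, inside the margin.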